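Let's walk through this case together, and begin with what the forecaster could see and what it could not. Imagine that you are the forecaster. You have the structures, the bonds that change, the level and the medium, and you have none of the numbers from the calculation. Here is the step in front of you: `C[Se@@:4](=[O:9])[C@:7](C)(CCc1ccco1)[CH3:3]>>C[Se:4][OH:9].C[C:7](CCc1ccco1)=[CH2:3]`

The step drawn here, read from left to right, is a selenoxide syn elimination.

What can you read off the drawing? Se4 carries a methyl group and the oxygen O9, and it is joined to C7. Besides Se4, C7 holds two methyl groups and a two-carbon chain that ends on a furan ring. One of those methyl groups is C3, and H3 is one of its hydrogens. The right side shows two molecules: an alkene with a double bond between C3 and C7, and a selenium compound in which O9 carries the former H3. In the same step H3-C3 breaks, C7-Se4 breaks, the new bond H3-O9 forms, Se4-O9 drops to a single bond, and C3-C7 rises to a double bond.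

How high a barrier would you guess from that? The forecaster reasoned that O9 would be strongly basic and that the carbon-selenium bond would be long and weak. It reasoned that the groups on C7 should push the selenium outward and lower the barrier somewhat. It judged that taking the hydrogen from a primary methyl carbon should be slightly less favourable. The forecaster concluded that these effects would balance out into a single estimate for the barrier.

And the geometry? The forecaster expected the hydrogen transfer to be the more advanced motion, with the selenium leaving late. It expected a clear stretch in H3-C3 and a moderate stretch in C7-Se4. The forecaster concluded that the transition state would sit near the middle of the path.

Now open the calculation, and start with the hydrogen. You begin from H3-C3 measuring 1.10 Å at the reactant end of the path, and the optimised saddle point has H3-C3 measuring 1.30 Å at the transition state. The forecast of 1.35 Å for H3-C3 is 0.05 Å longer than the calculated value and counts as a hit. Where has the hydrogen arrived on the oxygen side? The saddle point has H3-O9 measuring 1.31 Å, and the computed structure at the other end has H3-O9 measuring 0.98 Å at the product end of the path.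

Next, look at the selenium. The calculation starts from C7-Se4 measuring 2.07 Å at the reactant end of the path and reaches C7-Se4 measuring 2.60 Å at the transition state. The forecast of 2.35 Å for C7-Se4 is 0.25 Å shorter than the calculated value.

Lengths are one measure, and bond orders are another. Bond orders are Wiberg bond orders in the IAO basis and charges are IAO charges, at B3LYP-D3(BJ)/def2-SVP. The two breaking bonds show H3-C3 with a bond order of 0.52 at the transition state and C7-Se4 with a bond order of 0.38. The forming bond shows H3-O9 with a bond order of 0.38, and the link between the two carbons shows C3-C7 with a bond order of 1.31. Compare the two breaking bonds directly: the bond order of C7-Se4 at the transition state, 0.38, is smaller than that of H3-C3, 0.52.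

How far has each bond come on its own scale? H3-O9 stands at 45% of its change in bond order at the transition state; H3-C3 stands at 47% of its change in bond order; C7-Se4 stands at 51% of its change in bond order. The forecaster's guess that the hydrogen transfer would be the more advanced motion does not hold. On average the three forming and breaking bonds stand at 48% of their change in bond order.

So what kind of saddle point is this? The blind forecast that the transition state would be central holds: this is a central transition state. C7-Se4 and H3-C3 are about equally far along at the transition state, and at the transition state, H3-C3 and H3-O9 are about equally far along. Along the whole route, along the path H3-C3 and H3-O9 change together. The calculation assigns this structure a synchronicity of 0.96 at the transition state, and the path runs in one stage.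

Where does the charge go? Selenium starts as Se4 with a charge of 1.05 e at the reactant end of the path and appears at the saddle point as Se4 with a charge of 0.66 e at the transition state. The oxygen starts as O9 with a charge of -0.88 e at the reactant end of the path and appears at the saddle point as O9 with a charge of -0.73 e at the transition state.

That leaves the energy. The level is ωB97M-V/def2-TZVP//B3LYP-D3(BJ)/def2-SVP in the gas phase, the energies are given in free energy (low modes after Grimme, 1 atm) and a barrier is counted from the minimum at the reactant end of the path, unless something else is named. Across the whole step, the calculation gives a -4.6 kcal/mol reaction energy in free energy (low modes after Grimme, 1 atm) between the minima at the two ends of the path at ωB97M-V/def2-TZVP//B3LYP-D3(BJ)/def2-SVP in the gas phase.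

What happens once you surround the molecule with a medium? Going from the gas phase to the SMD (solvation model based on density) continuum model of acetonitrile at B3LYP-D3(BJ)/def2-SVP, in electronic energy, raises the barrier, counted from the reactant at its lowest located minimum, by 2.1 kcal/mol. In the other medium, going from the gas phase to the SMD (solvation model based on density) continuum model of toluene at B3LYP-D3(BJ)/def2-SVP, in electronic energy, moves the barrier, counted from the reactant at its lowest located minimum, by 0.9 kcal/mol: the two values count as about the same.

Finally, how high is the climb in the gas phase? One set of structures, the saddle point and the minima on both sides as optimised at B3LYP-D3(BJ)/def2-SVP, gives a barrier in free energy (low modes after Grimme, 1 atm) above the minimum at the reactant end of the path in the gas phase of 13.9 kcal/mol at B3LYP-D3(BJ)/def2-SVP, 21.8 kcal/mol at M06-2X/def2-TZVP, 16.0 kcal/mol at PBE0-D3(BJ)/def2-SVP, 22.3 kcal/mol at ωB97X-D/def2-TZVP and 22.5 kcal/mol at ωB97M-V/def2-TZVP. The blind forecast of 21.0 kcal/mol for the barrier in free energy (low modes after Grimme, 1 atm) above the minimum at the reactant end of the path at ωB97M-V/def2-TZVP//B3LYP-D3(BJ)/def2-SVP in the gas phase lies 1.5 kcal/mol under the calculated value and counts as a hit.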